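`Cl[C:1]#[N+:9][O-:5].CC(C)/[CH:8]=[CH:7]/[N+](=O)[O-]`

A chlorine atom sits on C1 of `Cl[C:1]#[N+:9][O-:5]`, a nitro group sits on C7 of `CC(C)/[CH:8]=[CH:7]/[N+](=O)[O-]`, and an isopropyl group sits on the neighbouring C8. Each of these three groups stands directly on a reacting carbon. The chlorine-bearing molecule is an open chain of three reacting atoms, C1, N9 and O5. C1 is drawn with a triple bond to N9 and holds no hydrogen, N9 carries a formal positive charge, and the terminal O5 carries a formal negative charge. The other molecule is an alkene drawn (E). C7 and C8 are joined by a double bond, each holds one hydrogen, and the nitrogen of the nitro group and the central carbon of the isopropyl group are bonded to opposite ends of that double bond.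

The two ends of the chain attach to the two alkene carbons: the C1-C7 bond forms at the nitro-bearing carbon, and the O5-C8 bond forms at the isopropyl-bearing carbon, in the same step. In that step C7-C8 drops to a single bond, and C1-N9, drawn triple in the chain, is drawn double in the product. O5-N9 is drawn single on both sides.

The product, `CC(C)[C@H:8]1[O:5][N:9]=[C:1](Cl)[C@@H:7]1[N+](=O)[O-]`, is a ring of five atoms, running O5, N9, C1, C7, C8 and back to O5. The formal charges on N9 and O5 are gone, and the nitro group keeps its own. The chlorine remains on C1, the ring carbon doubly bonded to N9. The nitro group remains on C7, between C1 and C8, and the isopropyl group remains on C8, the ring carbon bonded to O5. C7 and C8 are drawn as stereocentres, each with its one hydrogen.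

For this reaction's class there is a card, counted over 40 reactions that we computed ourselves; as drawn, each is a 1,3-dipolar cycloaddition of a nitrile oxide to an alkene, and each has a path that joins its two ends; all of them pair a nitrile oxide with an (E)-1,2-disubstituted alkene, come from parent structures in which the group on the nitrile oxide's carbon and the (E) group on the beta carbon of the nitroalkene are varied, and have 10 to 12 non-hydrogen atoms in all. At ωB97M-V/def2-TZVP//B3LYP-D3(BJ)/def2-SVP in the gas phase, all energies are electronic; a barrier counts from the separated molecules. The card's barriers have a median of 12.3 kcal/mol; eight of ten lie between 8.7 kcal/mol and 15.9 kcal/mol. With each member left out in turn, the median of the others misses its barrier by 3.2 kcal/mol on the mean and comes within two kcal/mol for 22% of them. Left out in its turn, this reaction is given 12.8 kcal/mol. Calculated, the barrier is 8.3 kcal/mol. That lies under the lower end of the span of the card's middle eight tenths. The estimate missed by 4.5 kcal/mol, too high; that is larger than the card's mean error of 3.2 kcal/mol. At the saddle point, C1-C7 measures 2.09 Å to 2.25 Å in eight of ten of the card's reactions, 2.19 Å by the card's estimate and 2.28 Å in the calculation; O5-C8 measures 2.24 Å to 2.38 Å in eight of ten of the card's reactions, 2.31 Å by the card's estimate and 2.32 Å in the calculation. Judged by how far the bond changes have come, the transition state is early.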